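A: We start at the reactant end of the path, with every bond as drawn on the left of `CCC[C:9]([C-:3](C#N)[N+:4](C(C)C)=[CH2:5])=[O:6]>>CCC[C:9]1=[C:3](C#N)[N:4](C(C)C)[CH2:5][O:6]1`.

B: What does the left side hold?

A: An open chain runs O6, C9, C3, N4, C5, and no ring stands on that side. C3 bears the formal negative charge and the cyano group. N4 bears the formal positive charge and the isopropyl group, and a double bond joins it to C5, a methylene end. C3 is also bonded to C9, the carbonyl carbon, which holds O6 by a double bond and carries a propyl chain.

B: And the right side?

A: The right side carries no formal charge. It has a ring of five atoms, and going round it we meet O6, C9, C3, N4 and C5. The propyl chain stays on C9, the cyano group on C3 and the isopropyl group on N4.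

A: The step drawn here, read from left to right, is a ring closure of an acyl azomethine ylide to a 4-oxazoline.

B: Which bonds have to change?

A: One bond forms: C5-O6, which closes the ring. C3-C9 rises to a double bond. N4-C5 drops to a single bond, and C9-O6 drops to a single bond as well.

B: Then we need numbers for this. What conventions do they come with?

A: What follows is electronic energy at B3LYP-D3(BJ)/def2-SVP in the gas phase, with each barrier counted from the minimum at the reactant end of the path, wherever nothing else is named. Bond orders are Wiberg bond orders in the IAO basis.

B: Where on the path does the transition state lie?

A: The transition state is reached at 50% of the stretch of the path in which the bonds change.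

B: What do C5 and O6 show at that point?

A: 50% of the way along the stretch of the path in which the bonds change, the electronic energy at B3LYP-D3(BJ)/def2-SVP in the gas phase lies 6.8 kcal/mol above the minimum at the reactant end of the path; C5-O6 measures 2.03 Å (bond order 0.37).

B: How high is the climb to that transition state?

A: The calculation puts it at a barrier of 6.8 kcal/mol at B3LYP-D3(BJ)/def2-SVP in the gas phase, in electronic energy, above the minimum at the reactant end of the path. Beside it, the calculation also gives a barrier of 4.6 kcal/mol at ωB97M-V/def2-TZVP//B3LYP-D3(BJ)/def2-SVP in the gas phase, in electronic energy, above the minimum at the reactant end of the path.

B: How far has the bond change come at the transition state?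

A: Judged by how far the bond change has come at the transition state, 34% (under 40% early, over 60% late), the transition state is early; the per cent of the stretch says where it lies on the way, which is another measure. The path has a single stage.

B: At which place in the stretch is C5-O6 half changed?

A: C5-O6 is half changed at 63% of the stretch of the path in which the bonds change.

B: Past the transition state, what do C5 and O6 show?

A: 96% of the way along the stretch of the path in which the bonds change, the electronic energy at B3LYP-D3(BJ)/def2-SVP in the gas phase lies 2.3 kcal/mol below the minimum at the reactant end of the path; C5-O6 measures 1.54 Å (bond order 0.82). At 96% of that stretch the path is not yet at its end: the energy there lies 2.5 kcal/mol above the minimum at the product end of the path. The step carries a -4.8 kcal/mol reaction energy at B3LYP-D3(BJ)/def2-SVP in the gas phase, in electronic energy, between the minima at the two ends of the path.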